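How far along its path has this step come at its saddle point, and where does that stand among steps of its kind?

Let us start from the drawing and take it slowly: `CC(=O)[C:5]#[N+:9][O-:6].C[C:3]#[CH:1]>>CC(=O)[c:5]1[n:9][o:6][c:3](C)[cH:1]1`. The left-hand molecule, `CC(=O)[C:5]#[N+:9][O-:6]`, carries an acetyl group on C5, joined through its carbonyl carbon. C5 is triple-bonded to N9, N9 bears a formal positive charge, and O6, bonded to N9, bears a formal negative charge. The right-hand molecule, `[CH:1]#[C:3]C`, has a triple bond between C1 and C3. C3 bears a methyl group and C1 bears a hydrogen atom, so the two alkyne carbons carry different things.

The step drawn here, read from left to right, is a 1,3-dipolar cycloaddition of a nitrile oxide to an alkyne.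

Now read across the arrow. Three atoms of the left-hand molecule take part, C5, N9 and O6, joined in that order, and two atoms of the right-hand molecule, C1 and C3. Two bonds form. C5-C1 joins the carbon with the acetyl group to the carbon with the hydrogen atom, and O6-C3 joins the oxygen to the carbon with the methyl group. At the saddle point the reacting atoms form a ring of five atoms.

Look next at the right-hand side of the arrow. The product, `CC(=O)[c:5]1[cH:1][c:3](C)[o:6][n:9]1`, is a ring of five atoms, and going around it you meet C5, N9, O6, C3 and C1. C5-N9 and C1-C3, each drawn triple on the left, stand as ring bonds on the right, and N9-O6 stands in the ring as well. The acetyl group stays on C5, which now lies between N9 and C1. The methyl group stays on C3, which lies between O6 and C1. C1 keeps its hydrogen atom and stands between those two substituted ring carbons. The formal charges on N9 and O6 are gone from the product as drawn.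

That leaves two new bonds to watch, C5-C1 and O6-C3. The calculation followed the path from the saddle point down to both ends, and your question is how far these two bonds have come at that saddle point.

A bond's progress is the share made of its change in Wiberg bond order from end to end of the path; the energies, electronic, in the gas phase, at B3LYP-D3(BJ)/def2-SVP, count from the complex of the two partners. 11.3 kcal/mol is the barrier, -79.1 kcal/mol the reaction energy. At the saddle point C5-C1 measures 2.15 Å (bond order 0.26) and O6-C3 measures 2.73 Å (bond order 0.12). At the saddle point the two forming bonds have come 16% of their way on the mean; its class, 118 steps computed alike, has a median of 18%, with eight of ten from 16% to 20%: this step lies at the lower edge of that span, within a point of its end. Cut in two at their median reaction energy, -76.2 kcal/mol, these steps part so: the more downhill half has its saddle points at a median of 17%, the other half at 19%: in this class the bonds have come less far at the saddle points of the more downhill steps; this step is of the more downhill half. Beside two other classes computed alike, from the most downhill on, each with its median reaction energy and the median of how far the bonds have come at its saddle points: this step's own class, 118 steps: -76.2 kcal/mol, 18%; 251 steps of the kind a [2+2] cycloaddition of two ketenes to a 4-alkylidene beta-lactone (the diketene type): -30.8 kcal/mol, 33%; 67 steps of the kind a [1,7]-sigmatropic hydrogen shift: -3.7 kcal/mol, 49%. On a next step of this step's class allow for 2 points to either side of the class's median: eight of ten or more of its steps lie within that; less far the more downhill that next step is.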